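The bonds to be made and broken can be read from this reaction, `C[CH2:8][NH:3][CH:1](N)[CH:6](C)O>>C/[CH:8]=[NH+:3]\[CH-:1]N.C[CH2:6]O`: C6-H8 forms, C1-C6 breaks and C8-H8 breaks. A class means here the same pattern of bonds that form, break or change their order, between the same elements; its members are steps of two public data sets, computed anew. What do you have on the left? You have one neutral open chain, `C[CH2:8][NH:3][CH:1](N)[CH:6](C)O`, with no ring in it. Its centre is N3, a nitrogen that carries one hydrogen, an ethyl group and C1. C8 is the methylene carbon of that ethyl group, and it holds H8 and one further hydrogen beside its methyl group. C1 bears an amino group, one hydrogen and C6. C6 bears a methyl group, a hydroxyl group and one hydrogen of its own.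

Where does H8 go? It passes from C8 to C6, and C6 parts from C1, all in the same step. Which atoms take part? C1, N3, C8, H8 and C6: at the saddle point these reacting atoms form a ring of five atoms.

What comes out? You get two molecules. C6 leaves with H8 on it, and that gives ethanol, `CCO`. The other product is `C/[CH:8]=[NH+:3]\[CH-:1]N`, and what is new in it is the double bond: C8-N3 rises to a double bond. N3 now bears a formal positive charge and C1 a formal negative charge, and these two charges cancel, leaving this product neutral overall. C1 keeps its amino group and its hydrogen. C1-N3 is drawn as a single bond on both sides of the arrow.

The geometries come from B3LYP-D3(BJ)/def2-SVP; the barriers, electronic energies in the gas phase, count from the minimum at the reactant end of the path. +0.3 kcal/mol: by so much this step's barrier moves from M06-2X/def2-TZVP, 79.5 kcal/mol, to ωB97M-V/def2-TZVP, 79.8 kcal/mol. The class's own record, 79 steps computed alike: a median move of +0.4 kcal/mol, eight of ten from -0.1 kcal/mol to +0.8 kcal/mol: this step lies inside that span. The class's median move, +0.4 kcal/mol, is small: what counts on a next step of this class computed alike is the allowance: the barrier at M06-2X/def2-TZVP with the median added came within 0.5 kcal/mol of the barrier at ωB97M-V/def2-TZVP in eight of ten or more of these steps. For this step too the sum came within the allowance: 79.9 kcal/mol, 0.1 kcal/mol from its barrier at ωB97M-V/def2-TZVP; taken as it is, the barrier at M06-2X/def2-TZVP misses that at ωB97M-V/def2-TZVP by 0.3 kcal/mol; this step is one of the 79 steps counted.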